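A: On seeing the structures, the forecaster thought of a hydrogen shift around a ring of six atoms. It reasoned that the fragmentation would happen in one act, with a hydrogen handed over while the isopropyl group departs as an alkene.

B: Let me read the drawing for myself. The reactant is `C[C:8](C)=[N:6][N:4](N)[CH:7](C)[CH3:2]`. The products are `C[CH:7]=[CH2:2]` and `C[CH:8](C)/[N:6]=[N:4]/N`. The ring holds H2, C2, C7, N4, N6 and C8.

A: Yes. C8-H2 forms, C2-H2 breaks, and C7-N4 breaks. In the drawn products C7-C2 rises to a double bond and so does N4-N6, while C8-N6 drops to a single bond.

B: What did the forecaster make of the barrier?

A: The forecaster reasoned that the cost would come from drawing six atoms into a ring while a strong bond to a methyl hydrogen is broken. It thought that nothing in the molecule would give the shift special help. It expected the amino group on N4 and the methyl group on C7 to steady the partly made bonds somewhat. The forecaster judged that fragmentations of this type should share a usual range of barriers, and it guessed a value inside that range.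

B: And the hydrogen itself?

A: The forecaster pictured a symmetric transfer. It expected H2 to stand equally distant from C2 and C8 at the transition state, and it therefore expected a central transition state.

B: Then to the geometry. Where does H2 stand?

A: At the saddle point the calculation gives lengths of 1.47 Å for C8-H2 and 1.29 Å for C2-H2 and 2.24 Å for C7-N4 at the transition state.

B: And the bond orders? Say what they mean.

A: On definitions: charges are IAO charges and bond orders are Wiberg bond orders in the IAO basis, at B3LYP-D3(BJ)/def2-SVP on the data set's geometries. Around the hydrogen the calculation gives a C8-H2 bond order of 0.35 at the transition state and a C2-H2 bond order of 0.55. For the bond to nitrogen it gives a C7-N4 bond order of 0.35.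

B: How far has each bond come?

A: For the hydrogen: C8-H2 has made 38% of its change in bond order, and C2-H2 has made 43% of its change in bond order. For the bond to nitrogen: C7-N4 has made 63% of its change in bond order. Over all three: on average the three forming and breaking bonds stand at 48% of their change in bond order.

B: What of the three bonds that only change their order?

A: The calculation gives a C7-C2 bond order of 1.37, an N4-N6 bond order of 1.47 and a C8-N6 bond order of 1.33.

B: Now the energies. By which convention?

A: As a convention, what follows is electronic energy at B3LYP-D3/TZVP in the gas phase wherever nothing else is named, with each barrier counted from the reactant as the data set optimised it on its own. The energies are the RGD1 data set's own, at B3LYP-D3/TZVP; the set assigned the saddle point to this reaction with a trained classifier and reports no path followed from it at a DFT level; bond orders and charges are ours, at B3LYP-D3(BJ)/def2-SVP on the data set's geometries.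

B: How high is the climb?

A: The calculation gives a 43.9 kcal/mol barrier in electronic energy at B3LYP-D3/TZVP in the gas phase (above the reactant as the data set optimised it on its own).

B: And the two sides against each other?

A: The calculation gives a reaction energy in electronic energy at B3LYP-D3/TZVP in the gas phase (between the molecules of the two sides, each as the data set optimised it on its own) that comes to 7.6 kcal/mol. For the back reaction it gives a 36.3 kcal/mol reverse barrier in electronic energy at B3LYP-D3/TZVP in the gas phase (above the separate products, each as the data set optimised it on its own).

B: Then item by item. The barrier?

A: On the barrier: the blind forecast of 40.0 kcal/mol for the barrier in electronic energy at B3LYP-D3/TZVP in the gas phase (above the reactant as the data set optimised it on its own) was 3.9 kcal/mol too low.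

B: The forming bond to hydrogen?

A: On C8-H2: the blind forecast of 1.38 Å for C8-H2 at the transition state was 0.09 Å too short, which counts as a hit.

B: The breaking one?

A: On C2-H2: the forecast of 1.38 Å for C2-H2 was 0.09 Å too long, which counts as a hit.

B: And the position of the saddle point?

A: On its position: the blind forecast that the transition state would be central holds: this is a central transition state.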